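What has to be known before two barriers can be set side by side? To begin with, what goes in: `CN[C:13](=O)/[C:9]([OH:8])=[CH:10]/O` for the first reaction and `CC(N[CH:11]([NH2:4])[CH3:14])[C:6](C)=[CH2:5]` for the second reaction.

The starting molecule of the first reaction is a methylamide. Its carbonyl carbon C13 is bonded to C9. C9 bears the hydroxyl oxygen O8 and is joined by a double bond to C10, and C10 bears a hydrogen and a hydroxyl group of its own. What is there at the end? The product is `[H]/[O+:8]=[C-:9]\[CH:10](O)[C:13](=O)NC`. In it C13 is bonded to C10, and C9 keeps two neighbours, O8 and C10. Which bonds have to change for that? C13-C10 forms and C13-C9 breaks, and with these two changes the amide group moves from one carbon of the double bond to the other. C9-C10 drops to a single bond. C9-O8 rises to a double bond, drawn with a positive formal charge on O8 and a negative one on C9, while O8 still bears its hydrogen. C10 ends with four single bonds: to C9, to C13, to its hydroxyl oxygen and to its hydrogen. At the saddle point three of the four named atoms form a ring, and a bond that changes lies outside it.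

The starting molecule of the second reaction holds two nitrogen atoms and an alkene, and it holds no oxygen. An unlabelled amine nitrogen links two carbons. One of them is C11, which bears the amino group N4 and the methyl carbon C14, and H14 is one of the hydrogens on C14. The other is an unlabelled carbon with a methyl group, and it is bonded to C6. C6 bears a methyl group and is joined by a double bond to the methylene end C5. What has become of all this in the product, `CC(N[CH:11]=[CH2:14])[C:6](C)([CH3:5])[NH2:4]`? The amino group N4 now stands on C6, and the former H14 stands on C5, which has turned into a methyl group. The bonds can be read off one by one. C6-N4 forms and C11-N4 breaks. C5-H14 forms and C14-H14 breaks. C11-C14 rises to a double bond, and C6-C5 drops to a single bond. The alkene at the start is thus gone, and a new one stands next to the linking nitrogen. At the saddle point the reacting atoms form a ring of six atoms.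

Where are the two alike, going by the drawings? In each, a group leaves one carbon and ends on another carbon of the same molecule, and in each the carbon-carbon double bond of the start is drawn single at the end. Where do they part? One product is drawn with formal charges and the other is drawn with none. One molecule is built around an amide and two hydroxyl groups, the other around two amines and an alkene. The counts of forming and breaking bonds differ too, and the rings at the saddle points differ in size. Which of these contrasts touches the kinds of energy that come next? Among the things to check, one or more of the bonds that form or break in the second reaction end at a hydrogen atom, in the first reaction none does; both start from one molecule and end as one.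

From where are the barriers counted, and by what method?

Each barrier is counted from the minimum at the reactant end of the path; all stand at ωB97M-V/def2-TZVP on geometries from B3LYP-D3(BJ)/def2-SVP in the gas phase.

Where do the terms beyond the electronic energy come from?

Temperature 298.15 K; zero-point and thermal terms from the frequencies at B3LYP-D3(BJ)/def2-SVP.

For the first reaction, in kcal/mol: 66.6 in electronic energy, 65.1 with zero-point energy, 64.7 as an enthalpy, 65.5 as a free energy (harmonic, 1 atm), 65.5 as a free energy (low modes after Grimme, 1 M).

For the second reaction, in kcal/mol: 71.1 in electronic energy, 68.2 with zero-point energy, 67.1 as an enthalpy, 70.2 as a free energy (harmonic, 1 atm), 69.6 as a free energy (low modes after Grimme, 1 M).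

What does zero-point energy do to each barrier? Zero-point energy shifts the second reaction's barrier by -2.9 kcal/mol and the first reaction's by -1.5 kcal/mol; 1.4 kcal/mol lies between the two steps, and the lower one is the second reaction's.

And the step from enthalpy to free energy? By the computed frequencies, from enthalpy to free energy (harmonic, 1 atm) the second reaction's barrier shifts by +3.1 kcal/mol and the first reaction's by +0.8 kcal/mol; 2.3 kcal/mol lies between the two steps, and the higher one is the second reaction's.

Does the change of standard state have to be reckoned with?

Moving the standard state from 1 atm to 1 M leaves both free-energy barriers as they are: in each reaction one species goes in and one saddle point comes out.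

How do the two zero-point steps stand among other computed reactions of their own kind? To take them in turn, -1.5 kcal/mol is the first reaction's zero-point step; the 4,051 computed reactions from one molecule with no hydrogen among the atoms whose bonds form or break have a median of -1.8 kcal/mol, with the first tenth at -3.3 kcal/mol and the last at -0.8 kcal/mol: it lies between the two tenths. Next, among the 2,900 computed reactions from one molecule with a hydrogen among the atoms whose bonds form or break the zero-point step has a median of -3.7 kcal/mol and its first and last tenth at -5.5 kcal/mol and -2.6 kcal/mol: the second reaction's, -2.9 kcal/mol, lies between these two tenths.

What remains of the gap between the two barriers at the end of the walk? In the calculation, counted as the first reaction's barrier less the second's, the gap is -4.5 kcal/mol in electronic energy and -4.1 kcal/mol in free energy (low modes after Grimme, 1 M): it has moved by less than 1.0 kcal/mol.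

How often does a pair of this kind show such an order of zero-point steps? Here, as in 81 of 100 pairs of this kind, the reaction with a hydrogen among the atoms whose bonds form or break has the lower zero-point step.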